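In `C[C@@]1(S(C)(=O)=O)C[C@@H:4]2[N:9]=[N:5][C@@:2]1(C)[N:6]=[N:7]2>>C[C@@]1(S(C)(=O)=O)C[CH:4]=[N:9][N:5]=[C:2]1C.[N:7]#[N:6]` the bonds that have to break are C2-N6 and N7-C4, both in the bicyclic skeleton of the reactant. As drawn, from left to right, this step is a retro-Diels-Alder loss of dinitrogen from the bicyclic adduct of an azine and an alkene. The reactant has two bridgehead atoms, C2 and C4, joined by three bridges of two atoms each: N5 and N9 with a double bond between them, N6 and N7 with a double bond between them, and a carbon bridge made of a quaternary carbon and a methylene group. C2 carries a methyl group and is bonded to the quaternary carbon, which bears a second methyl group and a methylsulfonyl group; C4 carries a hydrogen atom and is bonded to the methylene group. Breaking C2-N6 and N7-C4 releases N6 and N7 as dinitrogen, in which N6-N7 rises to a triple bond. The organic product is a six-membered ring: C2-N5 and C4-N9 rise to double bonds, and N9-N5 drops to a single bond. Gas phase, electronic energies, barriers from the reactant at its lowest located minimum; the geometries come from B3LYP-D3(BJ)/def2-SVP. This step's barrier is 9.2 kcal/mol at M06-2X/def2-TZVP and 10.5 kcal/mol at ωB97M-V/def2-TZVP: it moves by +1.3 kcal/mol. For that change the class's median is +1.3 kcal/mol over 376 steps computed alike; eight of ten lie between +1.2 kcal/mol and +1.5 kcal/mol; this step lies inside that span. An estimate for a next step of the class computed alike: its barrier at M06-2X/def2-TZVP and the class's median on top, 0.2 kcal/mol either way, for the barrier at ωB97M-V/def2-TZVP; eight of ten or more of the counted steps bear that out. This step itself: 9.2 kcal/mol at M06-2X/def2-TZVP against 10.5 kcal/mol at ωB97M-V/def2-TZVP, 1.3 kcal/mol apart; with the median added 10.5 kcal/mol, 0.0 kcal/mol apart: within the allowance. The 376 steps counted include this step.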